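`c1[c:4](c2c(cc1)c(C1CCN(C(C3CCCC3)=O)CC1)cn2C)[NH:6][C:3]([c:1]1cc(cc[cH:2]1)C#N)=[O:5]`

We begin at C3-N6, the bond that turns, and we put the whole molecule on the board: `c1[c:4](c2c(cc1)c(C1CCN(C(C3CCCC3)=O)CC1)cn2C)[NH:6][C:3]([c:1]1cc(cc[cH:2]1)C#N)=[O:5]`. The step is a rotation around the bond from carbon to nitrogen of an N-aryl amide. On one side of that bond, C3 carries O5 and a benzene ring through C1, and that ring bears a cyano group. On the other side, N6 carries H6 and C4, and C4 sits in the six-membered ring of an indole with a methyl group on its nitrogen. In the starting form C4 stands on the side of O5, and in the final form H6 does. Both energies and geometries stem from a neural network potential named OrbMol v2.

The forecaster saw the structures, the kind of step and a remark on the starting form, and no number. It took the start for an ordinary secondary amide and a true minimum, and it placed the saddle where the nitrogen lone pair left the carbonyl system. It judged the barrier by the amide resonance lost, and it reasoned that the aromatic ring on nitrogen and the benzene ring on the carbonyl both weakened the partial double bond. Other effects pushed back only slightly, in its view: the cyano group made the carbonyl more electron-hungry, and the methyl group on the indole crowded the anilide ring, twisting it and reducing its competition for the lone pair. At the saddle it pictured the aryl groups passing each other, with a pyramidal nitrogen and its small hydrogen making room, while the distant piperidine and cyclopentyl amide stayed spectators. It settled on a barrier below that of simple alkyl amides and an axis stretched to almost a single bond.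

Barriers count from the first minimum, in gas-phase electronic energy. We find a saddle point 14.6 kcal/mol above the start. The path was traced from a single starting conformer. The forecast of 16.5 kcal/mol for the barrier proved 1.9 kcal/mol too high. OrbMol v2 was built to copy ωB97M-V in def2-TZVPD. End minus start is 0.4 kcal/mol, too little to call one the lower.

Now we walk the atoms around the turn. The dihedral angle O5-C3-N6-H6 is about -165° in the starting form, 70° at the top of the barrier and about 0° in the final form. In the starting form the torsion O5-C3-N6-C4 is about -5°, at the top of the barrier -58°, in the final form about -160°. C4-N6 turns as well on the way. At the top of the barrier C4 and H6 straddle the carbonyl plane and lean toward O5.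

Next we put a ruler on the bonds. C3-N6 is 1.44 Å at the top of the barrier, against 1.36 Å in the starting form and 1.37 Å in the final form. For the axis at the transition state the guess, 1.44 Å, equals what was computed. At the top of the barrier the total of the bond angles around N6 comes to about 335°; it is 356° in the starting form and 356° in the final form. Just one of the two ways over the top was calculated.

On the benzoyl side we read the last entries. C3-C1 stands at 1.49 Å at the top of the barrier, against 1.50 Å in the starting form and 1.50 Å in the final form. The tilt about C3-C1, counted from flat, reads about 10° at the top of the barrier, against about 25° in the starting form and about 35° in the final form.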